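How do I read this step, in which an amide carbon changes its partner, and what barrier do I allow for on a next step of the same kind?

Start with the groups on the reacting atoms, in the step as drawn: `N/[N:1]=[N:5]/[CH2:3][C:7](N)=O>>N[N:1]([N:5]=[CH2:3])[C:7](N)=O`. A class means here the same pattern of bonds that form, break or change their order, between the same elements; its members are steps of two public data sets, computed anew.

Read the reactant from its left end. N1 carries an amino group, and that group stays on N1 through the step. N1 is joined to N5 by a double bond. N5 carries no hydrogen and no group of its own, and its single bond leads to C3. C3 is a methylene carbon with two hydrogens, and it stands next to C7. C7 is the carbonyl carbon of a primary amide: it holds a doubly bonded oxygen and a second amino group, and its remaining bond is the one to C3. So the reacting atoms N1, N5, C3 and C7 make up one unbranched chain, and the two amino groups, the oxygen and the hydrogens on C3 lie outside the bonds that change.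

Now read across the arrow. The amide unit leaves one end of that chain and arrives at the other. C3-C7 breaks and C7-N1 forms, in the same step. C3-N5 rises to a double bond, and N1-N5 drops to a single bond. In the product, N1 bears its amino group, N5 and C7, all by single bonds. C3 is a methylene end doubly bonded to N5, and C7 stands between two nitrogens and keeps its oxygen. At the saddle point the reacting atoms form a ring of four atoms.

The geometries come from B3LYP-D3(BJ)/def2-SVP; the barriers, electronic energies in the gas phase, count from the minimum at the reactant end of the path. At B3LYP/def2-SVP this step's barrier is 70.0 kcal/mol, at B3LYP-D3(BJ)/def2-SVP 68.9 kcal/mol: a move by -1.1 kcal/mol. Over 30 steps of the class, computed alike, that change has a median of -0.5 kcal/mol; its middle eight tenths run from -1.1 kcal/mol to +0.3 kcal/mol: this step lies at the lower edge of that span. A small median move, -0.5 kcal/mol: what counts on a next step of this class computed alike is the allowance, 0.8 kcal/mol around the barrier at B3LYP/def2-SVP with the median added: it held in eight of ten or more of these steps. For this step the sum is 69.5 kcal/mol and the barrier at B3LYP-D3(BJ)/def2-SVP 68.9 kcal/mol: 0.6 kcal/mol apart, within the allowance; taken as it is, the barrier at B3LYP/def2-SVP misses that at B3LYP-D3(BJ)/def2-SVP by 1.1 kcal/mol; this step is itself among the 30 steps counted.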